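Three bonds are at stake in `C[C:6]#[CH:7].C1CC1[S:5][OH:4]>>C/[CH:6]=[CH:7]/[S@:5](C1CC1)=[O:4]`: C6-H4 forms, C7-S5 forms, and O4-H4 breaks. H4 moves from O4 onto C6 of `[CH:7]#[C:6]C`, and S5 takes up C7 at the other end of the triple bond. Let us now write the sulfur partner twice on the board: `[OH:4][S:5]C1CC1` carries a cyclopropyl group on S5, and `[OH:4][S:5]c1ccccc1Cl` carries a 2-chlorophenyl group there. Everything else stays as drawn. The group we change sits directly on S5, an atom that gains a bond in this step.

What does this swap do to the barrier? Which of the three bonds responds, and does the charge on S5 move? Where does each member end up? We settle our convention before any energy: unless the sentence names something else, read every energy as electronic energy at ωB97M-V/def2-TZVP on geometries from B3LYP-D3(BJ)/def2-SVP in the gas phase and every barrier as measured from the separated molecules. In the calculation, going from the cyclopropyl member to the 2-chlorophenyl member lowers the barrier in electronic energy above the separated molecules at ωB97M-V/def2-TZVP//B3LYP-D3(BJ)/def2-SVP in the gas phase by 2.3 kcal/mol, from 19.0 kcal/mol to 16.7 kcal/mol.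

Now we take the two transition states bond by bond, and we fix our terms for that: by bond order is meant the Wiberg bond order in the IAO basis, by charge the IAO charge, at B3LYP-D3(BJ)/def2-SVP. We start with the bond at the altered atom: the two members are about the same in the C7-S5 distance, the charge on C6, the charge on C7, the charge on O4 and the charge on H4, all at the transition state. And S5 itself? The charge on S5 at the transition state of the cyclopropyl member, 0.62 e, is more negative than that at the transition state of the 2-chlorophenyl member, 0.67 e.

O4 is the neighbour of S5, and O4-H4 is the bond that breaks. How long is it at the saddle point? Computed, O4-H4 at the transition state of the cyclopropyl member, 1.16 Å, is shorter than that bond at the transition state of the 2-chlorophenyl member, 1.20 Å. Then we turn to the other side of the hydrogen, where C6-H4 at the transition state of the cyclopropyl member, 1.46 Å, is longer than that bond at the transition state of the 2-chlorophenyl member, 1.41 Å.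

How evenly do these two bonds change within each member? At the transition state of the cyclopropyl member, O4-H4 and C6-H4 are about equally far along, and at the transition state of the 2-chlorophenyl member, O4-H4 and C6-H4 are about equally far along. Where on the path does each saddle point lie? The transition state of the cyclopropyl member is early, and the transition state of the 2-chlorophenyl member is central.

Now we look at where the step ends, at `C/C=C/[S@@](=O)C1CC1` and `C/C=C/[S@@](=O)c1ccccc1Cl`: the reaction energy in electronic energy between the separate, relaxed molecules of the two sides at ωB97M-V/def2-TZVP//B3LYP-D3(BJ)/def2-SVP in the gas phase for the 2-chlorophenyl member, -27.7 kcal/mol, is higher than that for the cyclopropyl member, -29.3 kcal/mol. A final look at the barriers: the barrier in electronic energy above the separated molecules at B3LYP-D3(BJ)/def2-SVP in the gas phase for the cyclopropyl member, 11.8 kcal/mol, and that for the 2-chlorophenyl member, 10.9 kcal/mol, are about the same.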